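Notes to self, reading the drawing from the reacting atoms outward: `C[O:2][C:1]Cc1cccnc1.C[SiH3:9]>>C[O:2][C@@H:1](Cc1cccnc1)[SiH2:9]C`. The step drawn here, read from left to right, is an insertion of a singlet carbene into the Si-H bond of a hydrosilane. The left side holds two molecules, the carbene `C[O:2][C:1]Cc1cccnc1` and methylsilane `C[SiH3:9]`; the right side holds one molecule, `C[O:2][C@@H:1](Cc1cccnc1)[SiH2:9]C`. The carbene carbon is C1, drawn with two bonds and no hydrogen. O2, the oxygen of a methoxy group, sits directly on it. On its other side stands a methylene carbon, and that methylene links C1 to a pyridine ring at a position meta to the ring nitrogen. In the silane, the reacting atoms are Si9 and H9, and a methyl group sits on Si9. No formal charge appears anywhere in the drawing. On the product side there are two new bonds, C1-Si9 and C1-H9, both ending at the former carbene carbon. One bond is gone: Si9-H9 breaks, and the former H9 now sits on C1. Si9 is now attached to C1 at the position H9 used to occupy on silicon. C1 has gone from two bonds to four, and its four groups are all different, making it a stereocentre. The product is drawn as one configuration at that centre.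
Energies, geometries and harmonic frequencies alike come from B3LYP-D3(BJ)/def2-SVP, gas phase; the class is one in which two molecules become one; for both reaction energies the reactant side's energy is taken off the product side's: a difference between the separate, relaxed molecules of the two sides. For this step the calculation gives a reaction energy of -67.6 kcal/mol in electronic energy and of -62.6 kcal/mol with zero-point energy: its correction is +5.0 kcal/mol. Zero-point energy is what vibrations hold even at absolute zero; one molecule made from two has more vibrations than the two had together. Whatever the class, over 22,029 computed steps in which two molecules become one, the largest with 28 non-hydrogen atoms, the corrections have their median at +4.5 kcal/mol; +3.4 kcal/mol to +5.6 kcal/mol holds four in five; without a class to go by, the estimate is the electronic reaction energy plus 4.5 kcal/mol, give or take 1.1 kcal/mol. That count is mostly of cycloadditions, though, and a whole class of any kind can lie outside its margin. Counting this class alone, 39 steps give a median correction of +5.0 kcal/mol, four in five between +4.4 kcal/mol and +5.6 kcal/mol; this step lies inside that range. Knowing the class sharpens the estimate: add 5.0 kcal/mol to the electronic reaction energy of a further step to reach the one with zero-point energy, margin 0.6 kcal/mol, as far as that range reaches from the median; both margins are on the correction between the two kinds of energy, neither on the level's own error. On this step the coarser rule gives -63.1 kcal/mol against -62.6 kcal/mol computed: 0.5 kcal/mol apart, inside the coarser rule's margin of 1.1 kcal/mol. The class's rule on this step: -67.6 kcal/mol plus 5.0 kcal/mol gives -62.6 kcal/mol, which is the computed value to the tenth; of the two the class's rule lands nearer.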